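In the drawn reaction `C=[C:1](O)[N:4](N)[C:7](=O)[OH:8]>>C=[C:1](O)[OH:8].N[N:4]=[C:7]=O`, N4 bears an amino group beside its bonds to C1 and C7, C1 bears a hydroxyl group and a methylene end through its double bond, and C7 bears a carbonyl oxygen and the hydroxyl oxygen O8. A carbon-oxygen bond forms, a carbon-nitrogen bond breaks, a carbon-oxygen bond breaks and a carbon-nitrogen single bond becomes a double bond: this pattern the step shares with the other members of its class, steps that start from one molecule, all from two public data sets, all recomputed at one level. The sorting looks at the changing bonds and at which of them share an atom, at nothing beyond in the molecule; the members hold up to 10 non-hydrogen atoms. The reactant is one open-chain molecule in which the nitrogen N4 links an enol unit to a carboxyl group. C1 and C7 bear no hydrogen, and O8 bears one. O8, C7, N4 and C1 make up a chain of four atoms, and its two ends, C1 and O8, are not bonded as drawn. Between these ends the new bond C1-O8 forms. Of the two bonds from N4 to carbon, N4-C1 breaks, and N4-C7, single as drawn in the reactant, rises to a double bond. At C7, the bond C7-O8 breaks. At the saddle point C1, N4, C7 and O8 form a ring of four atoms. The product side holds two molecules. In one, C1 now bears two hydroxyl groups, one of them O8. The other is an isocyanate with an amino group on its nitrogen N4. The two barriers told here count from the minimum at the reactant end of the path; in this class one molecule passes through the saddle point; all at B3LYP-D3(BJ)/def2-SVP, geometries and harmonic frequencies too, as an ideal gas at 298.15 K and 1 atm. Three terms lead from the electronic barrier to the free energy of activation: zero-point energy, thermal enthalpy, and minus the temperature times the entropy, each as a change. For this step the calculation gives 77.4 kcal/mol in electronic energy and 74.7 kcal/mol in free energy: its correction is -2.7 kcal/mol. In the 134 steps counted for this class the median correction is -2.9 kcal/mol, four in five from -4.4 kcal/mol to -1.5 kcal/mol; this step's correction lies inside that range. On a further step of the class take 2.9 kcal/mol off the electronic barrier and keep a margin of 1.5 kcal/mol: that held in at least four of five counted steps. What the median correction gives here, 74.5 kcal/mol, misses the computed 74.7 kcal/mol by 0.2 kcal/mol: inside the margin.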